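One group is different, and everything else stays put. Both reactions start from `CCCC#[N+][S-]`. In one it meets `C=Cc1ccsc1`, the 3-thienyl member. In the other it meets `C=CSC`, the methylthio member. I write out the step for the 3-thienyl member: `CCC[C:2]#[N+:3][S-:5].c1cc([CH:9]=[CH2:8])cs1>>CCC[C:2]1=[N:3][S:5][CH2:8][C@@H:9]1c1ccsc1`. Now the atoms. The varied group sits on C9. C9 is itself a reacting atom: C2-C9 forms, and the group stands directly on an atom that gains a bond. S5-C8 forms in the same step. C9-C8 drops to a single bond, and C2-N3 drops from a triple to a double bond. The 3-thienyl member gives `CCCC1=NSC[C@@H]1c1ccsc1`, and the methylthio member gives `CCCC1=NSC[C@@H]1SC`. Each product holds a five-membered ring.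

I have four questions. How high is the barrier with each group? What does C2-C9 look like, the new bond on the changed atom? What does S5-C8 look like, one atom along? Where does each reaction end?

The barrier comes up now, and I need a convention for energies. Unless something else is named, an energy here is an electronic energy at ωB97M-V/def2-TZVP on geometries from B3LYP-D3(BJ)/def2-SVP in the gas phase, and a barrier is counted from the separated molecules. Now the swap of the group itself: going from the methylthio member to the 3-thienyl member lowers the barrier in electronic energy above the separated molecules at ωB97M-V/def2-TZVP//B3LYP-D3(BJ)/def2-SVP in the gas phase by 5.0 kcal/mol, from 10.9 kcal/mol to 5.9 kcal/mol.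

I go to the transition states and take the bonds one at a time. C9 carries the group, and I start with C2-C9. The calculation has a C2-C9 distance of 2.25 Å at the transition state of the 3-thienyl member. I turn to the other group and find a C2-C9 distance of 2.22 Å at the transition state of the methylthio member. C8 is the neighbour of C9 and carries no group of its own. Its new bond to S5 is my next stop. S5-C8 at the transition state of the methylthio member, 2.67 Å, is longer than that bond at the transition state of the 3-thienyl member, 2.62 Å.

Distances are one measure, and bond orders are another. Bond orders are Wiberg bond orders in the IAO basis, at B3LYP-D3(BJ)/def2-SVP. I take the 3-thienyl member and ask which of its two new bonds has come further. At the transition state of the 3-thienyl member, S5-C8 and C2-C9 are about equally far along. I put the same question to the methylthio member. At the transition state of the methylthio member, C2-C9 and S5-C8 are about equally far along. Now I set the pair side by side: the two members are about the same in the mean share of their change in bond order that the two forming bonds have made and the synchronicity, all at the transition state. Where on the path does the saddle point lie? The transition state is early in both members.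

Then the end of the step, with the ring closed. The reaction energy in electronic energy between the separate, relaxed molecules of the two sides at ωB97M-V/def2-TZVP//B3LYP-D3(BJ)/def2-SVP in the gas phase for the methylthio member, -48.8 kcal/mol, and that for the 3-thienyl member, -49.2 kcal/mol, are about the same. Last, I return to the barriers: the barrier in electronic energy above the separated molecules at B3LYP-D3(BJ)/def2-SVP in the gas phase for the methylthio member, 5.6 kcal/mol, is higher than that for the 3-thienyl member, 1.1 kcal/mol.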